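How high is the barrier for this step, and what does its transition state look like?

Begin with what a forecaster could see: the structures, the bonds that change, the level and the medium. It could see no number of the calculation. Here is the step as drawn: `CC/[CH:9]=[N+:1](/C)[CH2-:5].c1cc([C:3]#[CH:2])co1>>CC[C@H:9]1[N:1](C)[CH2:5][CH:2]=[C:3]1c1ccoc1`. As drawn, from left to right, this step is a 1,3-dipolar cycloaddition of an azomethine ylide to an alkyne. Partner A is `[CH2-:5]/[N+:1](C)=[CH:9]\CC`, which bears N1, C5 and C9, and partner B is `[CH:2]#[C:3]c1ccoc1`, which bears C2 and C3.

Read the structures first. In partner A, N1 carries a methyl group and stands between C5, a methylene end, and C9, which bears an ethyl group. In partner B, C3 bears the furyl ring and C2 is the terminal alkyne carbon. C9-C3 and C5-C2 are the two new bonds, and they close a five-membered ring in the product.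

The forecaster pictured partner A as a strongly nucleophilic dipole with no stabilizing group on either end. It expected the furyl ring to make partner B only a mild acceptor of electron density. It reasoned that the filled orbital of partner A would meet the empty orbital of partner B and that this match should make the addition easy. The forecaster reasoned that C5 would be the more carbanionic end and that C2 would carry the larger accepting coefficient. It expected C5-C2 to be the shorter of the two contacts at the transition state. It thought that C9-C3 would suffer from poorer orbital overlap and should stay the longer contact. The forecaster expected an early transition state because strongly exothermic ring formation would lie ahead.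

Now to the calculation. Unless something else is named, an energy here is an electronic energy at ωB97M-V/def2-TZVP on geometries from B3LYP-D3(BJ)/def2-SVP in the gas phase and a barrier is counted from the separated molecules. The path runs in one stage, and its saddle point has a single imaginary frequency of 278i cm-1. The calculation gives a barrier of 5.4 kcal/mol at ωB97M-V/def2-TZVP//B3LYP-D3(BJ)/def2-SVP in the gas phase, in electronic energy, above the complex of the two partners. Another figure for the climb is a barrier of 5.6 kcal/mol at B3LYP/6-31G(d)//B3LYP-D3(BJ)/def2-SVP in the gas phase, in electronic energy, above the separated molecules. The climb that your question is about comes out as a barrier of 1.6 kcal/mol at ωB97M-V/def2-TZVP//B3LYP-D3(BJ)/def2-SVP in the gas phase, in electronic energy, above the separated molecules. The blind forecast of 8.0 kcal/mol for the barrier in electronic energy above the separated molecules at ωB97M-V/def2-TZVP//B3LYP-D3(BJ)/def2-SVP in the gas phase lies 6.4 kcal/mol over the calculated value.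

The whole step comes with a -86.8 kcal/mol reaction energy at ωB97M-V/def2-TZVP//B3LYP-D3(BJ)/def2-SVP in the gas phase, in electronic energy, between the separate, relaxed molecules of the two sides. What does it cost to bend the partners? The electronic distortion energy of partner A at B3LYP-D3(BJ)/def2-SVP in the gas phase, 6.2 kcal/mol, and that of partner B, 5.6 kcal/mol, are about the same. Set against that cost is an electronic interaction energy of -13.7 kcal/mol between the two distorted partners at the transition state at B3LYP-D3(BJ)/def2-SVP in the gas phase.

Next, the geometry of the saddle point. The optimised structure has C9-C3 measuring 2.61 Å at the transition state. The forecast of 2.50 Å for C9-C3 is 0.11 Å shorter than the calculated value and counts as a hit. For the other forming bond it has C5-C2 measuring 2.42 Å. The forecast of 2.25 Å for C5-C2 is 0.17 Å shorter than the calculated value. The path ends with C9-C3 measuring 1.52 Å at the product end of the path and C5-C2 measuring 1.50 Å.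

How far have the bonds come at the saddle point? Bond orders are Wiberg bond orders in the IAO basis and charges are IAO charges, at B3LYP-D3(BJ)/def2-SVP. The forming bonds show a bond order of 0.16 for C9-C3 at the transition state and a bond order of 0.24 for C5-C2. The bonds already present in the partners show a bond order of 1.36 for C9-N1, a bond order of 2.58 for C3-C2 and a bond order of 1.30 for C5-N1. The structure has a synchronicity of 0.81 at the transition state. On average the two forming bonds stand at 18% of their change in bond order at the transition state. The blind forecast that the transition state would be early holds: this is an early transition state.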